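Let us begin with what the forecaster could see: the structures, the bonds that change, the level and the medium. What it could not see was any number from the calculation. Here is the step as drawn, so that you can start from the same place: `CC[C:7](CC)([CH2:9]C#N)[Se@@:1](C)=[O:5]>>CC[C:7](CC)=[CH:9]C#N.C[Se:1][OH:5]`.

The step drawn here, read from left to right, is a selenoxide syn elimination.

What do you find on the left? C7 carries two ethyl groups and Se1, and its neighbour C9 carries the cyano group and H9. Se1 carries a methyl group and a double bond to O5. Which bonds must change? H9-O5 forms, H9-C9 breaks and C7-Se1 breaks, Se1-O5 drops to a single bond, and C9-C7 rises to a double bond.

How would you get from that picture to a barrier? The forecaster pictured O5 reaching back for H9 in a cyclic transition state. It reasoned that a carbon with two ethyl groups would hold selenium by a long and weak bond. It reasoned that the cyano group would make H9 acidic and would stabilise negative character on C9. The forecaster thought the conjugated alkene should add a further pull. Both ends of the cycle should therefore be activated, and the barrier should come down accordingly.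

And the geometry? The forecaster expected C7-Se1 to be stretched at the transition state because the cleavage should be under way during the hydrogen transfer. It expected H9-O5 to lie between a normal hydroxyl bond and a mere contact. The forecaster judged that bond breaking and bond forming would both be partway along and that the transition state would be central.

Now you can open the calculation. How high is the climb? What follows is electronic energy at ωB97M-V/def2-TZVP on geometries from B3LYP-D3(BJ)/def2-SVP in the gas phase, with each barrier counted from the reactant at its lowest located minimum, wherever nothing else is named. The step comes with a barrier that comes to 20.8 kcal/mol in electronic energy above the reactant at its lowest located minimum at ωB97M-V/def2-TZVP//B3LYP-D3(BJ)/def2-SVP in the gas phase. The blind forecast of 16.0 kcal/mol for the barrier in electronic energy above the reactant at its lowest located minimum at ωB97M-V/def2-TZVP//B3LYP-D3(BJ)/def2-SVP in the gas phase proved 4.8 kcal/mol too low.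

Where does the step end up? The overall balance is a -1.7 kcal/mol reaction energy in electronic energy between the separate, relaxed molecules of the two sides at ωB97M-V/def2-TZVP//B3LYP-D3(BJ)/def2-SVP in the gas phase.

Turn now to the carbon-selenium bond. The optimised structures have C7-Se1 measuring 2.06 Å at the reactant end of the path, then C7-Se1 measuring 2.39 Å at the transition state. The forecast of 2.35 Å for C7-Se1 proved 0.04 Å too short, which counts as a hit.

What about the hydrogen on its way to oxygen? The path ends with H9-O5 measuring 0.97 Å at the product end of the path, against H9-O5 measuring 1.26 Å at the transition state. The forecast of 1.35 Å for H9-O5 proved 0.09 Å too long, which counts as a hit.

On the carbon that gives up the hydrogen, you find H9-C9 measuring 1.11 Å at the reactant end of the path, then H9-C9 measuring 1.36 Å at the transition state.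

How far has each bond come at the saddle point? The bond orders are of Wiberg's kind, in the IAO basis and the charges are IAO charges, at B3LYP-D3(BJ)/def2-SVP. H9-O5 stands at 48% of its change in bond order at the transition state, and H9-C9 stands at 49% of its change in bond order. C7-Se1 stands at 33% of its change in bond order. At the transition state, H9-C9 and H9-O5 are about equally far along, and H9-C9 is further along than C7-Se1 at the transition state. The bond between the two carbons stands as C9-C7 with a bond order of 1.18 at the transition state.

Charge shifts as well, and you should read each atom at both points. For selenium you have 1.05 e on Se1 at the reactant end of the path, against 0.77 e on Se1 at the transition state. For oxygen you have -0.87 e on O5 at the reactant end of the path, against -0.71 e on O5 at the transition state.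

What does the whole saddle point look like, then? The path runs in one stage. The three forming and breaking bonds have made 43% of their change in bond order on average at the transition state. The blind forecast that the transition state would be central holds: the saddle point is central.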